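In the reaction as drawn, `CC(C)(C)[S@@:8](=[O:3])[S:6][CH2:7]c1cccnc1>>CC(C)(C)[S:8][OH:3].c1cncc([CH:7]=[S:6])c1`, a tert-butyl group sits on S8 and a pyridine ring sits on C7. The step drawn here, read from left to right, is a syn elimination of a thiosulfinate over five centres, giving a thiocarbonyl compound and a sulfenic acid. The reactant `CC(C)(C)[S@@:8](=[O:3])[S:6][CH2:7]c1cccnc1` is the thiosulfinate: S8 carries the tert-butyl group, a doubly bonded O3 and S6, and S6 links S8 to the methylene carbon C7. C7 carries H7, a second hydrogen and the pyridine ring, whose point of attachment is separated from the ring nitrogen by one carbon. S8 is drawn with a defined configuration. Two molecules stand on the product side. The sulfenic acid `CC(C)(C)[S:8][OH:3]` has S8 bonded to the tert-butyl group and to O3, with the former H7 on O3. The thiocarbonyl compound `[S:6]=[CH:7]c1cccnc1` has C7 bonded to the pyridine ring, one hydrogen and S6. H7 passes from C7 to O3: H7-O3 forms and H7-C7 breaks. S6-S8 breaks as well. C7-S6 rises to a double bond and S8-O3 drops to a single bond. S8 has two neighbours in the sulfenic acid and carries no configuration mark there. The two levels differ in how the energy is computed, not in the structures: the geometries are those of B3LYP-D3(BJ)/def2-SVP; electronic energies in the gas phase are used throughout; each reaction energy is taken between the separate, relaxed molecules of the two sides. From B3LYP-D3(BJ)/def2-SVP to B3LYP-D3(BJ)/def2-TZVP this step's reaction energy goes from 14.7 kcal/mol to 20.3 kcal/mol; that is a shift of +5.6 kcal/mol. Within the class, over 96 counted steps, the median shift is +7.0 kcal/mol, with eight of ten between +5.5 kcal/mol and +8.2 kcal/mol; among those counted, this step lies inside that span. On a further step of the class, add 7.0 kcal/mol to the value at B3LYP-D3(BJ)/def2-SVP, and the result estimates that step's reaction energy at B3LYP-D3(BJ)/def2-TZVP, allowing 1.5 kcal/mol, that span's farthest reach from its median; that margin is on the change of level alone. Applied to this step, the rule turns 14.7 kcal/mol into 21.7 kcal/mol (plus 7.0 kcal/mol); the calculation at B3LYP-D3(BJ)/def2-TZVP has 20.3 kcal/mol, 1.4 kcal/mol away, inside the margin; the rule aside, 5.6 kcal/mol separates the value at B3LYP-D3(BJ)/def2-SVP from the value at B3LYP-D3(BJ)/def2-TZVP.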